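`c1ccc([C:1]#[N+:3][S-:9])cc1.FC(F)(F)C[C:5]#[CH:6]>>FC(F)(F)C[c:5]1[c:1](-c2ccccc2)[n:3][s:9][cH:6]1`

`c1ccc([C:1]#[N+:3][S-:9])cc1.c1cc(C[C:5]#[CH:6])co1>>c1ccc(-[c:1]2[n:3][s:9][cH:6][c:5]2Cc2ccoc2)cc1`

Each of the two reactions drawn here, read from left to right, is a 1,3-dipolar cycloaddition of a nitrile sulfide to an alkyne.

One swap separates the two: the trifluoromethyl member has a trifluoromethyl group on the methylene carbon of its alkyne, and the 3-furyl member has a 3-furyl group in that spot. The trifluoromethyl group is one carbon bearing three fluorines; the 3-furyl group is a five-membered ring holding one oxygen, joined to the methylene through a ring carbon. Everything else is shared. The nitrile sulfide in both is a chain running from a phenyl ring to C1, then N3, then S9, with C1-N3 drawn as a triple bond, a formal plus on N3 and a formal minus on S9. Each alkyne is terminal, with C5-C6 as its triple bond: C5 carries the methylene and C6 carries a hydrogen. For both reactions, two bonds form, C1-C5 and S9-C6, and no bond breaks as drawn. C5 gains a bond, the methylene is next to C5, and the changed group is bonded to that methylene, so it sits one atom further off. C1, N3, S9, C6 and C5 close into a five-membered ring. Each product is a neutral isothiazole with the phenyl ring on C1, the methylene and its group on C5, and the hydrogen on C6.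

A gap is called only where it is larger than 1.0 kcal/mol; the energies at both levels rest on the geometries optimised at B3LYP-D3(BJ)/def2-SVP; the zero of both barriers is the separated molecules; the barriers are given in electronic energy, in the gas phase.

The trifluoromethyl member's barrier stands at 7.5 kcal/mol and the 3-furyl member's at 5.9 kcal/mol at B3LYP-D3(BJ)/def2-SVP; between the two lies a gap of 1.6 kcal/mol, the 3-furyl member being the lower.

For the trifluoromethyl member the barrier at B3LYP-D3(BJ)/def2-TZVP is 9.9 kcal/mol, for the 3-furyl member it is 8.8 kcal/mol: the 3-furyl member has the lower barrier, by 1.1 kcal/mol.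

With the change of level the trifluoromethyl member's barrier moves by +2.4 kcal/mol and the 3-furyl member's by +2.9 kcal/mol; the 3-furyl member's barrier less the trifluoromethyl member's makes a gap of -1.6 kcal/mol before the change and of -1.1 kcal/mol after, a move of 0.5 kcal/mol.

Among 383 counted pairs that 291 reactions of the class form, a barrier's move has a median size of 2.2 kcal/mol, a gap's move one of 0.2 kcal/mol, and eight of ten gaps move by no more than 0.6 kcal/mol; where the gap is called at B3LYP-D3(BJ)/def2-SVP, in 134 pairs, the order holds at B3LYP-D3(BJ)/def2-TZVP in 106, turns in 1 and is too close to call in 27; this pair is one of those counted.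

For a further pair of this class, what the gap is at B3LYP-D3(BJ)/def2-SVP serves as the estimate at B3LYP-D3(BJ)/def2-TZVP, and eight of ten stay within 0.6 kcal/mol of that; a single barrier is another matter: its median move, 2.2 kcal/mol, is at least twice the gap's, 0.2 kcal/mol; how true either level is lies outside these numbers.

With 0.5 kcal/mol, the move of this pair's gap lies within the allowance of 0.6 kcal/mol; and the order stands: the lower barrier is the 3-furyl member's at B3LYP-D3(BJ)/def2-SVP and at B3LYP-D3(BJ)/def2-TZVP.

How often such an estimate holds was counted on some computed cases of the class; for further cases it may hold less often.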